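Notes to myself on this step. Reading `[CH2-:2]/[N+:6](C)=[CH:5]\[C:1](C)=O`: N6 carries a methyl group and stands between C2, a bare methylene end, and C5, which holds one hydrogen and the acetyl group through C1. Reading `[CH2:7]=[CH:3][Se]C`: C3 carries the methylselanyl group and C7 is a bare methylene end. C5-C7 and C2-C3 form in this step, and C7-C3 and N6-C5 each drop to a single bond. The product is a five-membered ring with one nitrogen in it.

The step drawn here, read from left to right, is a 1,3-dipolar cycloaddition of an azomethine ylide to an alkene.

The forecaster reasoned that the acetyl group would make this ylide less reactive than a bare one. It thought the vinyl selenide only weakly activated. The forecaster argued that two new carbon-carbon sigma bonds forming in one step from a polarizable pair would pull the other way. For the overall energy change, the forecaster reasoned that two pi bonds becoming two sigma bonds would release energy. It expected the loss of ylide delocalization into the acetyl group to offset part of that.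

Convention for everything below: barriers are counted from the separated molecules; unless something else is named they are given in electronic energy, in the gas phase, at ωB97M-V/def2-TZVP//B3LYP-D3(BJ)/def2-SVP. For the climb to the saddle point, the calculation arrives at a barrier of 3.7 kcal/mol in electronic energy above the separated molecules at ωB97M-V/def2-TZVP//B3LYP-D3(BJ)/def2-SVP in the gas phase. Concerning the height of that climb, the blind forecast of 14.0 kcal/mol for the barrier in electronic energy above the separated molecules at ωB97M-V/def2-TZVP//B3LYP-D3(BJ)/def2-SVP in the gas phase was 10.3 kcal/mol too high. Over the whole step there is a reaction energy in electronic energy between the separate, relaxed molecules of the two sides at ωB97M-V/def2-TZVP//B3LYP-D3(BJ)/def2-SVP in the gas phase that comes to -56.3 kcal/mol. The blind forecast of -44.0 kcal/mol for the reaction energy in electronic energy between the separate, relaxed molecules of the two sides at ωB97M-V/def2-TZVP//B3LYP-D3(BJ)/def2-SVP in the gas phase was 12.3 kcal/mol too high.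

Now the same saddle point in other kinds of energy. The next rung is a barrier of 5.0 kcal/mol in electronic energy with zero-point energy above the separated molecules at ωB97M-V/def2-TZVP//B3LYP-D3(BJ)/def2-SVP in the gas phase. Enthalpy gives a barrier of 4.6 kcal/mol in enthalpy above the separated molecules at ωB97M-V/def2-TZVP//B3LYP-D3(BJ)/def2-SVP in the gas phase. Harmonic free energy brings a barrier of 17.8 kcal/mol in free energy (harmonic, 1 atm) above the separated molecules at ωB97M-V/def2-TZVP//B3LYP-D3(BJ)/def2-SVP in the gas phase.

The Grimme treatment of low modes gives each vibration an entropy between that of a harmonic oscillator and that of a free rotor, closer to the rotor the softer the vibration, while zero-point energy and enthalpy stay harmonic.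

Treated that way, the saddle point shows a barrier of 18.5 kcal/mol in free energy (low modes after Grimme, 1 atm) above the separated molecules at ωB97M-V/def2-TZVP//B3LYP-D3(BJ)/def2-SVP in the gas phase. Switching the standard state to molar, the same treatment has a barrier of 16.6 kcal/mol in free energy (low modes after Grimme, 1 M) above the separated molecules at ωB97M-V/def2-TZVP//B3LYP-D3(BJ)/def2-SVP in the gas phase. Harmonic modes in that standard state give a barrier of 15.9 kcal/mol in free energy (harmonic, 1 M) above the separated molecules at ωB97M-V/def2-TZVP//B3LYP-D3(BJ)/def2-SVP in the gas phase.

Last question: where does the count start? The two partners also form a complex, and that is a starting point of its own. Counted from there, the calculation has a barrier of 8.0 kcal/mol in electronic energy above the complex of the two partners at ωB97M-V/def2-TZVP//B3LYP-D3(BJ)/def2-SVP in the gas phase. The Grimme treatment in the molar state, from that same complex, has a barrier of 10.1 kcal/mol in free energy (low modes after Grimme, 1 M) above the complex of the two partners at ωB97M-V/def2-TZVP//B3LYP-D3(BJ)/def2-SVP in the gas phase. Counted from the complex of the two partners the barrier in electronic energy at B3LYP-D3(BJ)/def2-SVP in the gas phase is 5.6 kcal/mol higher than counted from the separated molecules. The depth of the complex is no sharp number here: in a double-zeta basis close partners borrow each other's basis functions, and that lowers both the complex and the transition state by a few kcal/mol against the separated molecules.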